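`O=[C:1]=[CH:7]F.Clc1ccccc1[CH:6]=[O:2]>>O=[C:1]1[C@@H:7](F)[C@H:6](c2ccccc2Cl)[O:2]1`

`C[CH:7]=[C:1]=O.Clc1ccccc1[CH:6]=[O:2]>>C[C@@H:7]1[C:1](=O)[O:2][C@H:6]1c1ccccc1Cl`

Each of the two reactions drawn here, read from left to right, is a [2+2] cycloaddition of a ketene with a carbonyl compound to a beta-lactone.

In the fluoro member and the methyl member alike, the ketene's partner is one and the same aldehyde: a benzene ring that carries the formyl group and, on the neighbouring ring carbon, a chlorine atom. The aldehyde carbon is C6 and its oxygen is O2. In each ketene, an oxygen atom is double-bonded to C1, C1 is double-bonded to C7, and C7 bears one hydrogen atom. For both reactions the drawing has two bonds form, C7-C6 and C1-O2, and marks none as breaking. The ketene's C7-C1 drops to a single bond. The aldehyde's C6-O2 drops to a single bond. In the fluoro member C7 also carries a fluorine atom, in the methyl member a methyl group. This is the one group that differs, and it sits directly on C7, an atom that gains a bond in the reaction. Each product is a beta-lactone. Its ring has four members, three carbon atoms and one oxygen atom. Read around the ring, the atoms are C1, C7, C6 and O2. C1 keeps its exocyclic oxygen as a carbonyl group, C6 holds the chlorophenyl ring, and C7 holds the group that distinguishes the members.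

A gap is called only where it is larger than 1.0 kcal/mol; each structure is the one optimised at B3LYP-D3(BJ)/def2-SVP, whatever the level of its energy; the numbers compared are electronic energies in the gas phase; the two barriers have one kind of zero: the separated molecules. At M06-2X/def2-TZVP the barrier is 10.6 kcal/mol for the fluoro member and 21.9 kcal/mol for the methyl member, a gap of 11.3 kcal/mol with the fluoro member as the lower. At ωB97M-V/def2-TZVP one finds a barrier of 10.0 kcal/mol for the fluoro member and of 21.6 kcal/mol for the methyl member; the gap is 11.6 kcal/mol, and the lower barrier is the fluoro member's. Set against M06-2X/def2-TZVP, ωB97M-V/def2-TZVP moves the fluoro member's barrier by -0.6 kcal/mol and the methyl member's by -0.3 kcal/mol; the gap, the methyl member's barrier less the fluoro member's, goes from +11.3 kcal/mol to +11.6 kcal/mol: a move of 0.3 kcal/mol. For the 461 pairs counted in this class, which 357 reactions make up, the sizes of the moves have these medians: 1.0 kcal/mol for a barrier, 0.2 kcal/mol for a gap; for eight of ten gaps the move is 0.6 kcal/mol or less; of the 335 pairs whose gap is called at M06-2X/def2-TZVP, the order is kept at ωB97M-V/def2-TZVP by 322, turned round by none and too close to call for 13; this pair is one of those counted. As for a further pair of this class, the gap at ωB97M-V/def2-TZVP is estimated as the gap at M06-2X/def2-TZVP, plus or minus 0.6 kcal/mol in eight cases of ten; the barriers themselves move at least twice as far: 1.0 kcal/mol in the median against 0.2 kcal/mol; what is counted is how the change of level carries through a pair, not the error of either level. This pair's own move of the gap, 0.3 kcal/mol, lies within the 0.6 kcal/mol of eight in ten; the order of the two holds, with the fluoro member the lower at M06-2X/def2-TZVP as at ωB97M-V/def2-TZVP.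

How often such an estimate holds was counted on some computed cases of the class; for further cases it may hold less often.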